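Note to self, the groups on the reacting atoms as drawn: `C[C-:1]([CH:5]=[CH2:8])[N+:2](Cc1ccccc1)=[CH2:3]>>C[C:1]1=[CH:5][CH2:8][CH2:3][N:2]1Cc1ccccc1`. C1 bears the negative formal charge, a methyl group and the vinyl group made of C5 and C8. N2 bears the positive formal charge and a benzyl group, and C3 is a methylene end on N2. The vinyl end C8 and the methylene end C3 are the two carbons that have to meet, so C3-C8 forms. N2-C3 drops to a single bond, C5-C8 drops to a single bond, and C1-C5 rises to a double bond. The product is a five-membered ring with one nitrogen, carrying no formal charges, with the methyl group still on C1 and the benzyl group still on N2. The step drawn here, read from left to right, is a 1,5-electrocyclisation of a C-vinyl azomethine ylide.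

Open points for later: how high is the saddle point on the way to this ring, how much energy separates the two ends of the step, and how far do those numbers differ from level to level? The saddle point and the minima on both sides were optimised at B3LYP-D3(BJ)/def2-SVP, and each other level below is a single point on those structures. The level is B3LYP-D3(BJ)/def2-SVP in the gas phase, the energies are given in electronic energy and a barrier is counted from the reactant at its lowest located minimum, unless something else is named. For the closing of C3-C8 the calculation arrives at a barrier that comes to 10.9 kcal/mol in electronic energy above the reactant at its lowest located minimum at B3LYP-D3(BJ)/def2-SVP in the gas phase. The two ends of the step are separated by a reaction energy that comes to -38.7 kcal/mol in electronic energy between the reactant and the product, each at its lowest located minimum at B3LYP-D3(BJ)/def2-SVP in the gas phase.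

Now the neighbour that keeps the basis set of the geometry's own level. This one returns a barrier that comes to 12.2 kcal/mol in electronic energy above the reactant at its lowest located minimum at B3LYP/def2-SVP//B3LYP-D3(BJ)/def2-SVP in the gas phase. The ends of the step come out with a reaction energy that comes to -39.8 kcal/mol in electronic energy between the reactant and the product, each at its lowest located minimum at B3LYP/def2-SVP//B3LYP-D3(BJ)/def2-SVP in the gas phase. With B3LYP-D3(BJ)/def2-SVP as the reference, B3LYP/def2-SVP//B3LYP-D3(BJ)/def2-SVP gives a barrier, counted from the reactant at its lowest located minimum, that is 1.3 kcal/mol higher, in electronic energy in the gas phase.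

Next, the same functional as the geometry's own level, on another basis set. Here the calculation has a barrier that comes to 9.8 kcal/mol in electronic energy above the reactant at its lowest located minimum at B3LYP-D3(BJ)/6-31G(d)//B3LYP-D3(BJ)/def2-SVP in the gas phase. For the ends of the step it has a reaction energy that comes to -40.9 kcal/mol in electronic energy between the reactant and the product, each at its lowest located minimum at B3LYP-D3(BJ)/6-31G(d)//B3LYP-D3(BJ)/def2-SVP in the gas phase. With B3LYP-D3(BJ)/def2-SVP as the reference, B3LYP-D3(BJ)/6-31G(d)//B3LYP-D3(BJ)/def2-SVP gives a barrier, counted from the reactant at its lowest located minimum, that is 1.1 kcal/mol lower, in electronic energy in the gas phase.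

Then two other functionals, each with a basis set of its own. The first of them yields a barrier that comes to 9.8 kcal/mol in electronic energy above the reactant at its lowest located minimum at M06-2X/6-311+G(d,p)//B3LYP-D3(BJ)/def2-SVP in the gas phase. Its figure for the ends of the step is a reaction energy that comes to -43.5 kcal/mol in electronic energy between the reactant and the product, each at its lowest located minimum at M06-2X/6-311+G(d,p)//B3LYP-D3(BJ)/def2-SVP in the gas phase. The second yields a barrier that comes to 10.0 kcal/mol in electronic energy above the reactant at its lowest located minimum at ωB97X-D/def2-TZVP//B3LYP-D3(BJ)/def2-SVP in the gas phase. Its figure for the ends of the step is a reaction energy that comes to -45.4 kcal/mol in electronic energy between the reactant and the product, each at its lowest located minimum at ωB97X-D/def2-TZVP//B3LYP-D3(BJ)/def2-SVP in the gas phase. With B3LYP-D3(BJ)/def2-SVP as the reference, ωB97X-D/def2-TZVP//B3LYP-D3(BJ)/def2-SVP moves the barrier, counted from the reactant at its lowest located minimum, by no more than 0.9 kcal/mol, in electronic energy in the gas phase: the two values count as about the same.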